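`C[c:2]1c(=O)o[cH:8][cH:6][cH:9]1.OC[C:1]#[CH:4]`

The two bonds to make are C2-C1 and C8-C4, and the drawing has them in `C[c:2]1c(=O)o[cH:8][cH:6][cH:9]1.OC[C:1]#[CH:4]>>C[C@:2]12C(=O)O[C@H:8]([CH:6]=[CH:9]1)[CH:4]=[C:1]2CO`. The step drawn here, read from left to right, is a Diels-Alder reaction of a 2-pyrone with an alkyne. As drawn, this step breaks no bond outright: every atom of both starting molecules ends up in the one product.

Now the molecules, for my own reference. The pyrone is `C[c:2]1[cH:9][cH:6][cH:8]oc1=O`, a ring of six atoms, five carbons and one oxygen, with a carbonyl group on one of those carbons. Walking round it from the methyl-bearing carbon: C2, then the carbonyl carbon, then the ring oxygen, then C8, C6, C9, and back to C2. The reacting stretch is the chain of four carbons C2, C9, C6 and C8, written with alternating bonds: C2-C9 and C6-C8 double, C9-C6 single between them.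

What sits at the ends of that chain matters for keeping the atoms straight. C2 carries the methyl group and is bonded to the carbonyl carbon. C8 carries a hydrogen and is bonded to the ring oxygen. C9 and C6 each carry a hydrogen.

The alkyne is `[CH:4]#[C:1]CO`. C1 carries the hydroxymethyl group, C4 carries a hydrogen, and C1-C4 is the triple bond.

The pairing as drawn: C2-C1 joins the methyl-bearing ring carbon to the alkyne carbon with the hydroxymethyl group, and C8-C4 joins the two carbons that each bear a hydrogen, with C8 also on the ring oxygen.

The product is `C[C@:2]12[CH:9]=[CH:6][C@H:8]([CH:4]=[C:1]1CO)OC2=O`. C2 and C8 are its two bridgeheads, linked by three bridges of two atoms each: the carbonyl carbon with the ring oxygen, then C9 with C6, then C1 with C4. C2 now has four carbon neighbours: the methyl carbon, the carbonyl carbon, C9 and C1. C8 has the ring oxygen, C6, C4 and its hydrogen.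

Inside the old ring, C2-C9 drops to a single bond, C6-C8 drops to a single bond, and C9-C6 rises to a double bond. C1-C4 goes from triple to double, and that double bond has C1 joined to C2 and C4 joined to C8.

A bond's progress is the share made of its change in Wiberg bond order from end to end of the path; the energies, electronic, in the gas phase, at B3LYP-D3(BJ)/def2-SVP, count from the complex of the two partners. The step has a barrier of 30.3 kcal/mol and a reaction energy of -24.9 kcal/mol. At the saddle point C2-C1 measures 2.45 Å (bond order 0.25) and C8-C4 measures 2.06 Å (bond order 0.42). On the mean the two forming bonds have come 34% of their way at the saddle point; the 375 steps of its class computed alike show a median of 33%, eight of ten between 31% and 34%: this step lies at the upper edge of that span, within a point of its end. Cut in two at their median reaction energy, -32.2 kcal/mol, these steps part so: the more downhill half has its saddle points at a median of 32%, the other half at 34%: in this class the bonds have come less far at the saddle points of the more downhill steps; this step is of the less downhill half. Three classes computed alike, in the order of their median reaction energies, each with that median and with the median of how far the bonds have come at its saddle points: a Curtius rearrangement, 223 steps: -47.6 kcal/mol, 34%; this step's class, 375 steps: -32.2 kcal/mol, 33%; an electrocyclic ring opening of a cyclobutenone to a vinylketene, 709 steps: -1.0 kcal/mol, 59%. In this step's class the bonds have come within 2 points of the class's median in eight of ten or more of the steps: so much to allow for on a next step of the class; less far the more downhill that next step is. At the more reliable ωB97M-V/def2-TZVP the median reaction energy for the Curtius rearrangement would be about -56 kcal/mol in place of -47.6 kcal/mol.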